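How do I read this step from its structures alone?

Begin with what sits at the reacting atoms in `CO[CH:7]=[C:4]=O.C[C:3](C)=[C:6]=O>>CO[C@@H:7]1[C:4](=O)[C:3](C)(C)[C:6]1=O`.

As drawn, from left to right, this step is a [2+2] cycloaddition of two ketenes to a cyclobutane-1,3-dione.

Take the methoxy ketene, `CO[CH:7]=[C:4]=O`. Its C7 carries a methoxy group and one hydrogen, and a double bond joins C7 to C4, the carbon that holds the ketene oxygen. The dimethyl ketene, `C[C:3](C)=[C:6]=O`, has two methyl groups on C3, and a double bond joins C3 to C6, which holds its own ketene oxygen. Two bonds form between the molecules. C7-C6 joins the carbon with the methoxy group to the carbonyl carbon of the dimethyl ketene. C4-C3 joins the carbonyl carbon of the methoxy ketene to the carbon with the two methyl groups. C7-C4 drops to a single bond, and C3-C6 drops to a single bond. In the product, `CO[CH:7]1[C:4](=O)[C:3](C)(C)[C:6]1=O`, the carbons C7, C4, C3 and C6 make a four-membered ring, in which C4 and C6 each hold a ketone oxygen.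

All barriers rest on electronic energies from B3LYP-D3(BJ)/def2-SVP; no structure was relaxed in a solvent model: each such model acts on the gas-phase geometries as they are; each barrier stands above the separated molecules.

From the gas phase to a conductor-like polarizable continuum model of acetonitrile this step's barrier goes from 12.9 kcal/mol to 9.4 kcal/mol; the shift with the change of medium is -3.5 kcal/mol.

With 45 steps of this class counted, eight of ten shifts lie from -6.5 kcal/mol to -3.3 kcal/mol, around a median of -4.7 kcal/mol; this step belongs to those counted and lies within that span.

Should a further step of the class come up, the barrier in the gas phase less 4.7 kcal/mol serves as the estimate of the one in the conductor-like model of acetonitrile; the margin that goes with the estimate is 1.8 kcal/mol, the span's greatest distance from the median; that margin is on the change of medium alone.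

On the present step 12.9 kcal/mol less 4.7 kcal/mol comes out at 8.2 kcal/mol; the calculation in the conductor-like model of acetonitrile gives 9.4 kcal/mol; the gap, 1.2 kcal/mol, lies inside the margin; with nothing taken off the gap would be 3.5 kcal/mol.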